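Start with the groups around the reacting carbon in the drawing: `COc1ccccc1[C:7](=[O:8])[Si:9](C)(C)C>>COc1ccccc1[C:7][O:8][Si:9](C)(C)C`. On the left, C7 is a carbonyl carbon with three partners: O8 through a double bond, Si9 through a single bond, and a six-membered benzene ring. Si9 carries three methyl groups besides C7. O8 has no partner other than C7. The ring carbon next to the one bonded to C7 bears a methoxy group, which places that group ortho to C7 and gives the ring two substituents. The methoxy oxygen is a separate atom from O8, joined to the ring and to its own methyl group. The step drawn here, read from left to right, is a 1,2-shift of silicon from carbon to oxygen in an acylsilane. At silicon, Si9-C7 breaks and Si9-O8 forms. C7-O8 drops to a single bond. On the right, O8 links C7 and Si9, while Si9 has three methyl groups and O8 as its four partners. C7 is now a carbene carbon: it has two bonds, one to the ring and one to O8, and no hydrogen. Neither side of the drawing shows a formal charge.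

As its zero a barrier has the reactant at its lowest located minimum; the barriers told here are electronic energies, all at B3LYP-D3(BJ)/def2-SVP; nothing was optimised in a solvent model: the gas-phase geometries are kept, and the energy in such a model is computed on them as they are. In the gas phase this step's barrier is 36.8 kcal/mol; in a conductor-like polarizable continuum model of acetonitrile it is 39.2 kcal/mol: the change of medium shifts the barrier by +2.4 kcal/mol. With 105 steps of this class counted, the median of the shifts is +1.0 kcal/mol, and +0.2 kcal/mol to +1.7 kcal/mol is the span of eight in ten; this step belongs to those counted and lies above that span. Should a further step of the class come up, to get the barrier in the conductor-like model of acetonitrile, add 1.0 kcal/mol to the one in the gas phase; the margin on that is 0.8 kcal/mol (so far does the span reach from its median); the margin tells how well the one medium's barrier can stand in for the other's, nothing on the continuum model's accuracy; more than half of the median shift is margin here (0.8 kcal/mol of 1.0 kcal/mol): the direction carries to a further step, the size much less so. This step's barrier by the rule is 36.8 kcal/mol plus 1.0 kcal/mol, which is 37.8 kcal/mol; the barrier computed in the conductor-like model of acetonitrile is 39.2 kcal/mol, and that leaves 1.4 kcal/mol, outside the margin; had nothing been added, 2.4 kcal/mol would lie between the two.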